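Question: what happens to the bonds, and at what energetic price, in the step `Clc1cccc(-[c:6]2[n:9][n:8][n:5](-c3ccccc3)[n:3]2)c1>>Clc1cccc([C:6]#[N+:3][N-:5]c2ccccc2)c1.[N:9]#[N:8]`?

The answer starts with the groups on the reacting atoms. The ring of `Clc1cccc(-[c:6]2[n:9][n:8][n:5](-c3ccccc3)[n:3]2)c1` has five atoms: C6, N9, N8, N5 and N3. C6 carries a chlorophenyl group, with the chlorine meta to the link to the ring. N5 carries a plain phenyl group. N3 stands between C6 and N5 and bears no group. N8 and N9 lie side by side in the ring and bear none either. Two bonds break: C6-N9 and N5-N8. N8 and N9 leave as `N#N`. C6, N3 and N5 stay joined in `Clc1cccc([C:6]#[N+:3][N-:5]c2ccccc2)c1`, drawn with a triple bond between C6 and N3 and with the negative charge on N5. As drawn, from left to right, this step is a loss of dinitrogen from a 2,5-disubstituted tetrazole to a nitrile imine.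

The forecaster reasoned that the stable dinitrogen would be paid for by the opened ring and a high-energy dipole. The forecaster thought that conjugation with the two aryl groups should ease this price somewhat, and that the meta chlorine would matter only mildly. The forecaster expected N5-N8 to stretch first, since it judged this nitrogen-nitrogen single bond weak. It reasoned that the phenyl group on N5 would weaken it further. C6-N9 should come second, since the forecaster pictured partial double-bond character there. Both changes should pass in a single concerted stage over one transition state, with no intermediate. The forecaster judged that this transition state would stand central on the path, since it expected clear bond elongation and partial dinitrogen formation there.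

For the path itself, barriers are counted from the minimum at the reactant end of the path; unless something else is named they are given in electronic energy, in the gas phase, at B3LYP-D3(BJ)/def2-SVP. The bond orders are of Wiberg's kind, in the IAO basis. The two bonds to watch are C6-N9 and N5-N8: at 51% of the stretch of the path in which the bonds change the electronic energy at B3LYP-D3(BJ)/def2-SVP in the gas phase is 37.4 kcal/mol above the minimum at the reactant end of the path, with C6-N9 at 1.64 Å (bond order 0.74), N5-N8 at 2.17 Å (0.37).

Where does the transition state lie? The transition state comes at 60% of the stretch of the path in which the bonds change. The blind forecast that the transition state would be central does not hold: judged by how far the bond changes have come, the transition state is late.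

How high is that point? The calculation gives a 39.1 kcal/mol barrier in electronic energy above the minimum at the reactant end of the path at B3LYP-D3(BJ)/def2-SVP in the gas phase. Beside it stands a 47.9 kcal/mol barrier in electronic energy above the minimum at the reactant end of the path at ωB97M-V/def2-TZVP//B3LYP-D3(BJ)/def2-SVP in the gas phase. The blind forecast of 37.0 kcal/mol for the barrier in electronic energy above the minimum at the reactant end of the path at B3LYP-D3(BJ)/def2-SVP in the gas phase lies 2.1 kcal/mol under the calculated value.

Do C6-N9 and N5-N8 change at the same moment or one after the other? N5-N8 reaches half of its change at 28% of the stretch of the path in which the bonds change, and C6-N9 reaches half of its change at 54% of that stretch. The sequence: the blind forecast that N5-N8 would change before C6-N9 along the path holds: along the path C6-N9 lags behind N5-N8. As for the profile, the forecast that the path would run in one stage holds: the path runs in one stage.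

Now C6-N9 and N5-N8 once more: at 98% of the stretch of the path in which the bonds change the electronic energy at B3LYP-D3(BJ)/def2-SVP in the gas phase is 27.6 kcal/mol above the minimum at the reactant end of the path, with C6-N9 at 2.41 Å (bond order 0.08), N5-N8 at 2.55 Å (0.07). At 98% of that stretch the path is not yet at its end: the energy there lies 8.6 kcal/mol above the minimum at the product end of the path. The step has a reaction energy of 19.0 kcal/mol in electronic energy between the minima at the two ends of the path at B3LYP-D3(BJ)/def2-SVP in the gas phase.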